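Which bonds have to be made and broken in the step `COC(=O)c1ccc(/[C:1](=[N:8]\C)[N:7]=[N+:2]=[N-:6])cc1>>COC(=O)c1ccc(-[c:1]2[n:8](C)[n:6][n:2][n:7]2)cc1`? The step drawn here, read from left to right, is an azide-tetrazole ring closure. The one bond to be made is N8-N6, and the drawing shows no bond that has to be broken outright. The reactant is an open-chain imidoyl azide. Its azide unit is the chain of N7, N2 and N6, attached through N7 to C1, with N6 as its free terminal atom. Formal charges stand in this unit, plus on N2 and minus on N6. The imine nitrogen N8 is double-bonded to C1, and across that double bond its methyl group is drawn trans to the azide unit. The product is a tetrazole, a five-membered ring of one carbon and four nitrogen atoms, and it carries no formal charge. The new bond N8-N6 closes this ring, whose atoms in sequence are C1, N8, N6, N2 and N7. Written with alternating single and double bonds, the ring shows three further differences from the reactant. N8-C1 drops to a single bond. C1-N7 rises to a double bond, and N7-N2 drops to a single bond. The methyl group on N8 now stands on a ring nitrogen. C1 carries a benzene ring, and para to C1 on that benzene ring stands the methyl ester group. For both reaction energies the reactant side's energy is taken off the product side's: a difference between the reactant and the product, each at its lowest located minimum; the geometries, the harmonic frequencies and the energies all come from one level, B3LYP-D3(BJ)/def2-SVP in the gas phase; the class is one in which one molecule becomes another. The correction of this step is +1.8 kcal/mol: its reaction energy is -18.1 kcal/mol in electronic energy and -16.3 kcal/mol with zero-point energy. Zero-point energy is what vibrations hold even at absolute zero; no molecule is gained or lost here, so the correction reflects stiffer or softer vibrations, not more or fewer of them. Whatever the class, over 14,077 computed steps in which one molecule becomes another, the largest with 26 non-hydrogen atoms, the middle one of the corrections is 0.0 kcal/mol; four in five stay between -0.9 kcal/mol and +1.8 kcal/mol; a step of an unknown class can go by its electronic reaction energy alone, give or take 1.8 kcal/mol. In this one class 401 steps are counted: median correction +1.0 kcal/mol, four fifths of them between +0.9 kcal/mol and +1.7 kcal/mol; this step's own correction lies over that range. With the class known, add 1.0 kcal/mol to a further step's electronic reaction energy to get the one with zero-point energy, with a margin of 0.7 kcal/mol, as far as that range reaches from the median; a margin here is on the correction alone, not on the reaction energy's own accuracy. This step by the coarser rule: -18.1 kcal/mol unchanged, against -16.3 kcal/mol from the calculation, a gap of 1.8 kcal/mol, inside that rule's margin of 1.8 kcal/mol. By the class's rule the estimate is -18.1 kcal/mol plus 1.0 kcal/mol, or -17.1 kcal/mol: a gap of 0.8 kcal/mol to the computed -16.3 kcal/mol, outside that rule's margin of 0.7 kcal/mol; here the class's rule comes nearer.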